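Notes to self on this step, and on what "the barrier" means for it. Start with the drawing: `CO[C:4]([CH:1]=[CH2:7])=[CH2:9].O=C1C=C(F)C(=O)[CH:6]=[CH:3]1>>CO[C:4]1=[CH:1][CH2:7][C@H:3]2C(=O)C=C(F)C(=O)[C@H:6]2[CH2:9]1`. In the open-chain partner, C4 carries the methoxy group and is bonded to C9 and to C1. C7 and C9 are both methylene ends, and C7 hangs on C1. In the ring partner, C3 and C6 each carry one hydrogen, and each is bonded to a ring carbonyl carbon. The fluorine stands on a ring carbon of the other carbon-carbon double bond. The step drawn here, read from left to right, is a Diels-Alder reaction. C7-C3 and C9-C6 are the two new bonds. C1-C4 rises to a double bond. C7-C1, C4-C9 and C3-C6 each drop to a single bond. At the transition state the reacting atoms form a ring of six atoms, and the arrangement is endo.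

Open questions for later me. How high is the climb to that saddle point? From which starting point is it counted? What do other levels give on the same geometries? And where does the step end up?

The convention for these notes comes in here: unless something else is named, an energy here is an electronic energy at ωB97M-V/def2-TZVP on geometries from B3LYP-D3(BJ)/def2-SVP in the gas phase, and a barrier is counted from the separated molecules. The calculation gives a 12.9 kcal/mol barrier at ωB97M-V/def2-TZVP//B3LYP-D3(BJ)/def2-SVP in the gas phase, in electronic energy, above the separated molecules.

Now take the other zero, the minimum where the two partners sit as a complex. The same saddle point then carries an 18.7 kcal/mol barrier at ωB97M-V/def2-TZVP//B3LYP-D3(BJ)/def2-SVP in the gas phase, in electronic energy, above the complex of the two partners. How far apart do the two zeros lie on the level used for the geometries? Counted from the complex of the two partners the barrier in electronic energy at B3LYP-D3(BJ)/def2-SVP in the gas phase is 9.1 kcal/mol higher than counted from the separated molecules. One caution: in a basis of this size each partner borrows the other's basis functions once the two are close, which lowers the complex and the transition state by a few kcal/mol against the separated molecules (basis-set superposition).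

Next, keep the geometries and swap the level. What does each level make of the saddle point? On the geometries optimised at B3LYP-D3(BJ)/def2-SVP, the saddle point's and those of the minima on both sides, the barrier in electronic energy above the separated molecules in the gas phase comes to 4.9 kcal/mol at B3LYP-D3(BJ)/def2-SVP, 9.8 kcal/mol at M06-2X/6-311+G(d,p), 8.0 kcal/mol at M06-2X/6-31G(d), 6.6 kcal/mol at PBE0-D3(BJ)/def2-TZVP and 12.9 kcal/mol at ωB97M-V/def2-TZVP. Each shift against the level of the geometries gets its own line here. First, set against B3LYP-D3(BJ)/def2-SVP, M06-2X/6-311+G(d,p)//B3LYP-D3(BJ)/def2-SVP raises the barrier, counted from the separated molecules, by 4.9 kcal/mol, both in electronic energy in the gas phase. Second, set against B3LYP-D3(BJ)/def2-SVP, M06-2X/6-31G(d)//B3LYP-D3(BJ)/def2-SVP raises the barrier, counted from the separated molecules, by 3.1 kcal/mol, both in electronic energy in the gas phase. Third, set against B3LYP-D3(BJ)/def2-SVP, PBE0-D3(BJ)/def2-TZVP//B3LYP-D3(BJ)/def2-SVP raises the barrier, counted from the separated molecules, by 1.7 kcal/mol, both in electronic energy in the gas phase.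

Last, where the step leads. The step ends with a -35.6 kcal/mol reaction energy at ωB97M-V/def2-TZVP//B3LYP-D3(BJ)/def2-SVP in the gas phase, in electronic energy, between the minima at the two ends of the path. The calculation also has a -31.1 kcal/mol reaction energy at B3LYP-D3(BJ)/def2-SVP in the gas phase, in electronic energy, between the minima at the two ends of the path.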